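Start where nothing has changed yet and ask only what the drawings guarantee. One partner is the azide `N#CC[N:3]=[N+:9]=[N-:8]`. Its three nitrogens stand in a row: N3 carries the cyanomethyl group, N9 is the middle atom with the formal positive charge, and N8 is the terminal atom with the formal negative charge. The other partner is the alkyne `CCOC(=O)[C:5]#[CH:1]`. Here C5 bears the ethyl ester group, and C1 is the end of the triple bond that carries a hydrogen. The product is `CCOC(=O)[c:5]1[n:3](CC#N)[n:9][n:8][cH:1]1`, a five-membered ring made of three nitrogens and two carbons.

What has to happen between these drawings? N3-C5 forms and N8-C1 forms. The ring then holds N3, N9, N8, C1 and C5, with the ester group and the cyanomethyl group on neighbouring ring atoms. The structures tell that much.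

Three things remain open. How high is the climb? Where on the path does the saddle point stand? Do the two new bonds change side by side, or does one of them run on its own?

An energy means nothing until its convention is fixed, and here the level is B3LYP-D3(BJ)/def2-SVP in the gas phase and the energies are given in electronic energy, unless something else is named; a barrier is counted from the complex of the two partners. A bond order needs a definition as well: charges are IAO charges and bond orders are Wiberg bond orders in the IAO basis.

Now walk from the reactant end. The thing to look at on the way up is the pair of gaps between the ends of the azide and the two alkyne carbons, and what the energy is there. In the calculation, at 24% of the stretch of the path in which the bonds change the electronic energy at B3LYP-D3(BJ)/def2-SVP in the gas phase is 17.6 kcal/mol above the complex of the two partners, with N3-C5 at 2.24 Å (bond order 0.20), N8-C1 at 2.23 Å (0.24).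

How much of the climb is still to come, and where does it end? The top of the path is an 18.1 kcal/mol barrier in electronic energy above the complex of the two partners at B3LYP-D3(BJ)/def2-SVP in the gas phase. A sceptic asks at once whether that height depends on the method, and a second treatment on the same geometry gives a 21.6 kcal/mol barrier in electronic energy above the complex of the two partners at ωB97M-V/def2-TZVP//B3LYP-D3(BJ)/def2-SVP in the gas phase.

Where is this top? On the scale of the bond changes, the transition state comes at 30% of the stretch of the path in which the bonds change. Read by the bonds themselves, judged by how far the bond changes have come, the transition state is early.

Is one of the two contacts doing the work there while the other waits? The computed bond orders answer that at the transition state, N8-C1 and N3-C5 are about equally far along. Does a halt or a second phase appear further along? In the computed profile, the path runs in one stage.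

What remains to check is the product end. The things to look at there are the same two distances, now as ring bonds, and the energy relative to the same starting complex. Close to the end of the stretch, at 99% of the stretch of the path in which the bonds change the electronic energy at B3LYP-D3(BJ)/def2-SVP in the gas phase is 56.4 kcal/mol below the complex of the two partners, with N3-C5 at 1.44 Å (bond order 1.16), N8-C1 at 1.39 Å (1.30).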